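`Fc1c(F)c(F)c([C:4]#[N+:2][S-:1])c(F)c1F.C[C:3]#[C:7]Br>>C[c:3]1[c:4](-c2c(F)c(F)c(F)c(F)c2F)[n:2][s:1][c:7]1Br`

`Fc1c(F)c(F)c([C:4]#[N+:2][S-:1])c(F)c1F.C[C:3]#[C:7]CO>>C[c:3]1[c:4](-c2c(F)c(F)c(F)c(F)c2F)[n:2][s:1][c:7]1CO`

Read from left to right, both reactions drawn here are of one class: each is a 1,3-dipolar cycloaddition of a nitrile sulfide to an alkyne.

One group separates the two drawings: the bromo member carries a bromine atom on C7 of the alkyne, and the hydroxymethyl member carries a hydroxymethyl group, a methylene bearing a hydroxyl, on that carbon. The other partner is one molecule for both members: a nitrile sulfide with a pentafluorophenyl ring on C4, C4 triple-bonded to N2, and N2 bonded to S1. N2 carries the formal plus charge and S1 the formal minus charge. In each alkyne, C3 and C7 are joined by the triple bond, and C3 bears a methyl group.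

The bond work is the same in both members. Two bonds form, C4-C3 and S1-C7, and these tie the two ends of the nitrile sulfide, C4 and S1, to the two alkyne carbons. No bond is drawn as breaking. C4-N2 and C3-C7 start as triple bonds and end as bonds of the new ring. The changed group stands directly on a reacting atom: C7 gains the new bond to S1, and the bromine or the hydroxymethyl group stays attached there. Each product is an isothiazole, a five-membered ring of S1, N2, C4, C3 and C7. That ring holds the pentafluorophenyl group on C4, the methyl group on C3, and on C7 the bromine in the bromo member and the hydroxymethyl group in the hydroxymethyl member.

For either member a barrier is the height above the separated molecules; the kind of energy and the level stay the same throughout: electronic energy, at B3LYP-D3(BJ)/def2-SVP; which barrier is the lower is said only for gaps over 1.0 kcal/mol; each structure is the one optimised in the gas phase, with the solvent model added by a single-point calculation.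

In the gas phase, the bromo member has a barrier of 10.1 kcal/mol and the hydroxymethyl member one of 6.3 kcal/mol: the two lie 3.8 kcal/mol apart, and the hydroxymethyl member has the lower barrier.

For the bromo member the barrier in a conductor-like polarizable continuum model of acetonitrile is 11.4 kcal/mol, for the hydroxymethyl member it is 8.7 kcal/mol: the two lie 2.7 kcal/mol apart, and the hydroxymethyl member has the lower barrier.

From the gas phase to the conductor-like model of acetonitrile the bromo member's barrier moves by +1.3 kcal/mol and the hydroxymethyl member's by +2.4 kcal/mol; the gap between the two, counted as the hydroxymethyl member's barrier less the bromo member's, changes from -3.8 kcal/mol to -2.7 kcal/mol, by 1.1 kcal/mol.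

Over 312 counted pairs, made of 247 reactions of this class, a single barrier moves by a median of 2.4 kcal/mol, the gap of a pair by a median of 0.2 kcal/mol, signs left aside; eight of ten gaps stay within 0.6 kcal/mol; counted over the 99 pairs whose gap is called in the gas phase: the same order in the conductor-like model of acetonitrile in 75, the other order in none, too close to call in 24; this pair is among those counted.

Where a further pair of the class comes in, the estimate of the gap in the conductor-like model of acetonitrile is the gap in the gas phase, to within 0.6 kcal/mol in eight cases of ten; a single barrier is another matter: its median move, 2.4 kcal/mol, is at least twice the gap's, 0.2 kcal/mol; the 0.6 kcal/mol comes from the spread of the gaps' moves and says nothing of the error of the continuum model.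

The gap of this pair moves by 1.1 kcal/mol, which lies beyond the 0.6 kcal/mol that covers eight cases of ten; and the order stands: the lower barrier is the hydroxymethyl member's in the gas phase and in the conductor-like model of acetonitrile.

How often such an estimate holds was counted on some computed cases of the class; for further cases it may hold less often.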